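Forecast first. The forecaster reasoned that nothing in the reactant would make this step easy. It pictured the methyl carbon as a plain saturated centre that would get no help from a lone pair or a pi system. The forecaster thought the migrating hydrogen should behave like any alkyl hydrogen. It reasoned that the nitrogen of the cyano group would be a weak nucleophile. The forecaster argued that cutting a carbon-carbon and a carbon-hydrogen bond should be only partly paid back by the new bonds inside one cyclic transition state, so the barrier was expected to be on the scale of a simple bond homolysis. The forecaster judged that the product should lie above the reactant. From that it inferred that the new bonds to nitrogen and to hydrogen would have to be well developed at the transition state, and it expected a late one. For the new carbon-nitrogen contact it guessed a distance that would be long but clearly bonding. For the new carbon-hydrogen contact it guessed a length that would exceed the final bond length but stay under a typical bridging distance.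

Now the structures, for my own bookkeeping. The reactant is `C[CH:8]([CH3:6])[CH2:4][C:2]#[N:9]` and the product is `C[CH2:8][CH2:6][N:9]=[C:2]=[CH2:4]`. In the reactant C8 carries two methyl groups, one of them C6 with H6 on it, and the methylene C4 that bears the cyano group. Between the two drawn structures C8-H6 forms, C6-N9 forms, C6-H6 breaks and C8-C4 breaks. In the product the nitrogen carries a straight propyl chain through C6, and C4 is a terminal methylene of the cumulated unit. The reacting atoms form a ring of six atoms at the transition state.

The energies at B97-D3/def2-mSVP are electronic energies with zero-point energy in the gas phase, each side as the set optimised it: the energies and the saddle point come from the data set of Grambow, Pattanaik and Green, which checked that the motion of the imaginary mode fits the bonds that change and reports no path followed down from the saddle point. Ours, at B3LYP-D3(BJ)/def2-SVP on the set's geometries, are the bond orders (Wiberg, IAO basis), the IAO charges and any energy named at that level.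

Geometry at the saddle point comes next. The calculation gives lengths of 1.32 Å for C8-H6 and 2.25 Å for C6-N9 and 1.37 Å for C6-H6 and 2.54 Å for C8-C4 at the transition state. For reference on the breaking side, the calculation gives a C6-H6 distance of 1.10 Å in the reactant and a C8-C4 distance of 1.55 Å. On the forming side it gives a C8-H6 distance of 1.10 Å in the product and a C6-N9 distance of 1.47 Å.

How far has each bond come, counted in bond order? On the hydrogen shift: C8-H6 has made 50% of its change in bond order at the transition state, and C6-H6 has made 56% of its change in bond order. On the two heavy-atom bonds: C8-C4 has made 75% of its change in bond order, and C6-N9 has made 26% of its change in bond order. Comparing the forming pair: the bond order of C6-N9 at the transition state, 0.26, is smaller than that of C8-H6, 0.48. Comparing the breaking pair: the bond order of C6-H6 at the transition state, 0.42, is larger than that of C8-C4, 0.24. Over the set, on average the four forming and breaking bonds stand at 52% of their change in bond order at the transition state, and the calculation gives a synchronicity of 0.82 at the transition state. The cyano unit shows a C2-N9 bond order of 2.46 at the transition state and a C4-C2 bond order of 1.46.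

A quick note on charges at the departing methylene carbon. The calculation gives a charge of -0.27 e on C4 in the reactant, against a charge of -0.49 e on C4 at the transition state. For the nitrogen it gives a charge of -0.24 e on N9 in the reactant, against a charge of -0.35 e on N9 at the transition state.

Energies. The calculation gives an 87.9 kcal/mol barrier above the reactant. It gives a 25.1 kcal/mol reaction energy. For the way back there is a reverse barrier of 62.8 kcal/mol above the product.

Verdicts, item by item. On the barrier: the blind forecast of 88.0 kcal/mol for the barrier was 0.1 kcal/mol too high, which counts as a hit. On the position of the transition state: the blind forecast that the transition state would be late does not hold: the transition state is central. On the new bond to hydrogen: the blind forecast of 1.40 Å for C8-H6 at the transition state was 0.08 Å too long, which counts as a hit. On the new bond to nitrogen: the forecast of 2.10 Å for C6-N9 was 0.15 Å too short, which counts as a hit.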